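Start with the ring of `CC[C:2]1=[CH:3][C@@H:6](C)[N:7]=[N:1][CH2:9]1` as drawn. C6 carries a methyl group and is bonded to N7. C9 is a plain methylene bonded to N1, and N1 and N7 are doubly bonded to each other. The ring double bond joins C3 to C2, and C2 carries an ethyl group. The whole change on paper is `CC[C:2]1=[CH:3][C@@H:6](C)[N:7]=[N:1][CH2:9]1>>CC[C:2](/[CH:3]=[CH:6]/C)=[CH2:9].[N:7]#[N:1]`.

As drawn, from left to right, this step is a retro-Diels-Alder loss of dinitrogen from a 3,6-dihydropyridazine to a diene.

C6-N7 and C9-N1 break, and N1 and N7 leave as dinitrogen. C6-C3 rises to a double bond, C2-C9 rises to a double bond, and C3-C2 drops to a single bond. The open chain keeps the ethyl group on C2 and the methyl group on C6.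

From these structures the forecaster pictured both carbon-nitrogen bonds breaking in one concerted event. The methyl and ethyl groups were expected to lower the barrier slightly. The forecaster reasoned that dinitrogen would be a poor partner in the reverse addition, so losing it should release a great deal of energy. It also expected the new triple bond and the conjugated diene to add to that release.

Now for the figures: what follows is electronic energy at ωB97M-V/def2-TZVP on geometries from B3LYP-D3(BJ)/def2-SVP in the gas phase wherever nothing else is named, with each barrier counted from the reactant at its lowest located minimum. For the loss of dinitrogen the calculation gives a barrier of 13.3 kcal/mol in electronic energy above the reactant at its lowest located minimum at ωB97M-V/def2-TZVP//B3LYP-D3(BJ)/def2-SVP in the gas phase. The blind forecast of 32.0 kcal/mol for the barrier in electronic energy above the reactant at its lowest located minimum at ωB97M-V/def2-TZVP//B3LYP-D3(BJ)/def2-SVP in the gas phase came out 18.7 kcal/mol too high.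

Vibrations come in next. Next comes a barrier of 11.5 kcal/mol in electronic energy with zero-point energy above the reactant at its lowest located minimum at ωB97M-V/def2-TZVP//B3LYP-D3(BJ)/def2-SVP in the gas phase. The following rung is a barrier of 11.7 kcal/mol in enthalpy above the reactant at its lowest located minimum at ωB97M-V/def2-TZVP//B3LYP-D3(BJ)/def2-SVP in the gas phase. Harmonic vibrations then yield a barrier of 11.0 kcal/mol in free energy (harmonic, 1 atm) above the reactant at its lowest located minimum at ωB97M-V/def2-TZVP//B3LYP-D3(BJ)/def2-SVP in the gas phase, and the other standard state yields a barrier of 11.0 kcal/mol in free energy (harmonic, 1 M) above the reactant at its lowest located minimum at ωB97M-V/def2-TZVP//B3LYP-D3(BJ)/def2-SVP in the gas phase.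

The treatment of low modes after Grimme places each vibration's entropy between that of a harmonic oscillator and that of a free rotor, closer to the rotor the softer the vibration, and it leaves zero-point energy and enthalpy harmonic. That treatment yields a barrier of 11.2 kcal/mol in free energy (low modes after Grimme, 1 atm) above the reactant at its lowest located minimum at ωB97M-V/def2-TZVP//B3LYP-D3(BJ)/def2-SVP in the gas phase, and the other standard state yields a barrier of 11.2 kcal/mol in free energy (low modes after Grimme, 1 M) above the reactant at its lowest located minimum at ωB97M-V/def2-TZVP//B3LYP-D3(BJ)/def2-SVP in the gas phase.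

Now the same structures with other methods. On the geometries optimised at B3LYP-D3(BJ)/def2-SVP, the saddle point's and those of the minima on both sides, the barrier in electronic energy above the reactant at its lowest located minimum in the gas phase comes to 9.8 kcal/mol at B3LYP-D3(BJ)/def2-SVP, 13.8 kcal/mol at PBE0-D3(BJ)/def2-SVP, 12.5 kcal/mol at PBE0-D3(BJ)/def2-TZVP and 13.3 kcal/mol at ωB97M-V/def2-TZVP. Going from B3LYP-D3(BJ)/def2-SVP to PBE0-D3(BJ)/def2-SVP//B3LYP-D3(BJ)/def2-SVP, in electronic energy in the gas phase, raises the barrier, counted from the reactant at its lowest located minimum, by 4.0 kcal/mol, and going from B3LYP-D3(BJ)/def2-SVP to PBE0-D3(BJ)/def2-TZVP//B3LYP-D3(BJ)/def2-SVP, in electronic energy in the gas phase, raises the barrier, counted from the reactant at its lowest located minimum, by 2.7 kcal/mol.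

Solvent comes last. Going from the gas phase to a conductor-like polarizable continuum model of toluene at B3LYP-D3(BJ)/def2-SVP, in electronic energy, raises the barrier, counted from the reactant at its lowest located minimum, by 1.1 kcal/mol, and going from the gas phase to the SMD (solvation model based on density) continuum model of toluene at B3LYP-D3(BJ)/def2-SVP, in electronic energy, raises the barrier, counted from the reactant at its lowest located minimum, by 1.4 kcal/mol. Going from the gas phase to a conductor-like polarizable continuum model of acetonitrile at B3LYP-D3(BJ)/def2-SVP, in electronic energy, raises the barrier, counted from the reactant at its lowest located minimum, by 2.0 kcal/mol, and going from the gas phase to the SMD (solvation model based on density) continuum model of acetonitrile at B3LYP-D3(BJ)/def2-SVP, in electronic energy, raises the barrier, counted from the reactant at its lowest located minimum, by 2.6 kcal/mol.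

The step ends at the open diene and dinitrogen. The calculation has a -35.0 kcal/mol reaction energy in electronic energy between the minima at the two ends of the path at ωB97M-V/def2-TZVP//B3LYP-D3(BJ)/def2-SVP in the gas phase, beside a -31.5 kcal/mol reaction energy in electronic energy between the minima at the two ends of the path at B3LYP-D3(BJ)/def2-SVP in the gas phase. The last figure is a -35.4 kcal/mol reaction energy in electronic energy between the separate, relaxed molecules of the two sides at ωB97M-V/def2-TZVP//B3LYP-D3(BJ)/def2-SVP in the gas phase. The blind forecast of -46.0 kcal/mol for the reaction energy in electronic energy between the separate, relaxed molecules of the two sides at ωB97M-V/def2-TZVP//B3LYP-D3(BJ)/def2-SVP in the gas phase came out 10.6 kcal/mol too low.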